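Start with the groups in the drawing, `C[C:9]#[CH:1].C[Si](C)(C)C[S:6][OH:3]>>C[Si](C)(C)C[S@@:6](/[CH:1]=[CH:9]/C)=[O:3]`. On the alkyne, C1 is the terminal carbon and carries one hydrogen, and C9 carries the methyl group. On the sulfenic acid, S6 carries a methylene group that leads on to the trimethylsilyl group, and S6 also carries O3, which holds H3.

Now the right-hand side. The former H3 sits on C9, S6 sits on C1, and O3 has lost its hydrogen and is drawn doubly bonded to sulfur. Reading the two sides against each other: C9-H3 forms, C1-S6 forms and O3-H3 breaks, all in the same step. C9-C1 is drawn triple on the left and double on the right. S6 has two neighbours on the left and three on the right, and it is drawn as a stereocentre in the product. The drawing changes no bond to the methyl group or to the trimethylsilyl group.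

The step drawn here, read from left to right, is a syn addition of a sulfenic acid to an alkyne over five centres, giving the vinyl sulfoxide.

The saddle point and the minima on both sides were optimised at B3LYP-D3(BJ)/def2-SVP, and every other level below is a single point on those geometries. Note to self: keep that apart from a new optimisation. Three questions are open. How high is the saddle point? What reaction energy goes with it? And how far do those two numbers differ from one basis set to the next, on unchanged structures?

Unless the sentence names something else, read every energy as electronic energy at B3LYP-D3(BJ)/def2-SVP in the gas phase and every barrier as measured from the separated molecules.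

The geometry's own level comes first, and the calculation finds a 9.6 kcal/mol barrier above the separated molecules, in electronic energy at B3LYP-D3(BJ)/def2-SVP in the gas phase. Across the whole step, the same level has a -27.1 kcal/mol reaction energy between the separate, relaxed molecules of the two sides, in electronic energy at B3LYP-D3(BJ)/def2-SVP in the gas phase.

Next basis set, as single points on the same structures. For the saddle point they yield a 9.7 kcal/mol barrier above the separated molecules, in electronic energy at B3LYP-D3(BJ)/6-31G(d)//B3LYP-D3(BJ)/def2-SVP in the gas phase. Set against B3LYP-D3(BJ)/def2-SVP, B3LYP-D3(BJ)/6-31G(d)//B3LYP-D3(BJ)/def2-SVP moves the barrier, counted from the separated molecules, by 0.1 kcal/mol: the two values count as about the same; both barriers are in electronic energy in the gas phase. For the two ends of the step, the same single points come out with a -32.6 kcal/mol reaction energy between the separate, relaxed molecules of the two sides, in electronic energy at B3LYP-D3(BJ)/6-31G(d)//B3LYP-D3(BJ)/def2-SVP in the gas phase.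

One basis set remains, again as single points on the same structures. Here the saddle point stands at an 11.5 kcal/mol barrier above the separated molecules, in electronic energy at B3LYP-D3(BJ)/def2-TZVP//B3LYP-D3(BJ)/def2-SVP in the gas phase. The two ends of the step are separated by a -32.8 kcal/mol reaction energy between the separate, relaxed molecules of the two sides, in electronic energy at B3LYP-D3(BJ)/def2-TZVP//B3LYP-D3(BJ)/def2-SVP in the gas phase. Set against B3LYP-D3(BJ)/def2-SVP, B3LYP-D3(BJ)/def2-TZVP//B3LYP-D3(BJ)/def2-SVP raises the barrier, counted from the separated molecules, by 1.9 kcal/mol; both barriers are in electronic energy in the gas phase.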